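`Cl[C:9]1=[CH:8][CH2:2][S:7][CH:4]=[CH:3]1`

In the drawing, the ring sulfur S7 is flanked by the methylene carbon C2 and the alkene carbon C4, and the chlorine sits on C9, which is joined to C2 through C8. The step is `Cl[C:9]1=[CH:8][CH2:2][S:7][CH:4]=[CH:3]1>>Cl/[C:9]([CH:8]=[CH2:2])=[CH:3]/[CH:4]=[S:7]`. The step drawn here, read from left to right, is a six-electron ring opening of a 2H-thiopyran, in which the bond from sulfur to the saturated ring carbon breaks, to an open-chain thiocarbonyl compound with a cis middle double bond. In the same step S7-C2 breaks. The drawn ring double bonds C8-C9 and C3-C4 each drop to a single bond, while C2-C8, C9-C3 and S7-C4 each rise to a double bond.

From these structures, the chlorine on C9 should be a spectator that shifts the energies only slightly. The forecaster reasoned that the new carbon-sulfur double bond was a weak and poorly stabilized pi bond. It reasoned that trading a carbon-sulfur single bond and a carbon-carbon double bond for the reverse pair should cost energy, though that tally is mistaken: the net trade is a carbon-sulfur sigma bond for a carbon-sulfur pi bond. The conjugation of the open triene should offset only part of that cost. The open form was thought to lie clearly above the ring. The forecaster expected cyclic delocalization at the saddle point to keep the barrier moderate. It expected the uphill course to push the barrier somewhat above those of the all-carbon and oxygen analogues, but it was mistaken about the all-carbon ring opening, which is also uphill and has a barrier well above the one forecast here.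

How high is the saddle point? Energies are given in electronic energy at ωB97M-V/def2-TZVP//B3LYP-D3(BJ)/def2-SVP in the gas phase and a barrier is counted from the reactant at its lowest located minimum, unless something else is named. The climb comes out as a barrier that comes to 30.5 kcal/mol above the reactant at its lowest located minimum, in electronic energy at ωB97M-V/def2-TZVP//B3LYP-D3(BJ)/def2-SVP in the gas phase. The blind forecast of 31.0 kcal/mol for the barrier in electronic energy above the reactant at its lowest located minimum at ωB97M-V/def2-TZVP//B3LYP-D3(BJ)/def2-SVP in the gas phase was 0.5 kcal/mol too high, which counts as a hit.

The path offers a starting point of its own, the minimum at its reactant end. That count yields a barrier that comes to 30.5 kcal/mol above the minimum at the reactant end of the path, in electronic energy at ωB97M-V/def2-TZVP//B3LYP-D3(BJ)/def2-SVP in the gas phase.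

Turning to the level of theory, level after level on the same structures (the saddle point and the minima on both sides, from B3LYP-D3(BJ)/def2-SVP), the barrier in electronic energy above the reactant at its lowest located minimum in the gas phase reads 22.3 kcal/mol at B3LYP-D3(BJ)/def2-SVP, 28.2 kcal/mol at ωB97X-D/6-311+G(d,p), 28.5 kcal/mol at ωB97X-D/def2-SVP and 30.5 kcal/mol at ωB97M-V/def2-TZVP. Set against the level of the geometry, from B3LYP-D3(BJ)/def2-SVP to ωB97X-D/def2-SVP//B3LYP-D3(BJ)/def2-SVP the barrier, counted from the reactant at its lowest located minimum, rises by 6.2 kcal/mol; both barriers are in electronic energy in the gas phase. Likewise, from B3LYP-D3(BJ)/def2-SVP to ωB97X-D/6-311+G(d,p)//B3LYP-D3(BJ)/def2-SVP the barrier, counted from the reactant at its lowest located minimum, rises by 5.9 kcal/mol; both barriers are in electronic energy in the gas phase.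

Continuum media come last. The barrier, counted from the reactant at its lowest located minimum, moves by 0.4 kcal/mol on the way from the gas phase into a conductor-like polarizable continuum model of acetonitrile, at B3LYP-D3(BJ)/def2-SVP, in electronic energy: the two values count as about the same. Next, the barrier, counted from the reactant at its lowest located minimum, moves by 0.4 kcal/mol on the way from the gas phase into the SMD (solvation model based on density) continuum model of acetonitrile, at B3LYP-D3(BJ)/def2-SVP, in electronic energy: the two values count as about the same. Then, the barrier, counted from the reactant at its lowest located minimum, moves by 0.2 kcal/mol on the way from the gas phase into a conductor-like polarizable continuum model of toluene, at B3LYP-D3(BJ)/def2-SVP, in electronic energy: the two values count as about the same. Finally, the barrier, counted from the reactant at its lowest located minimum, moves by 0.2 kcal/mol on the way from the gas phase into the SMD (solvation model based on density) continuum model of toluene, at B3LYP-D3(BJ)/def2-SVP, in electronic energy: the two values count as about the same.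

Where does the step lead? The step has a reaction energy that comes to 18.7 kcal/mol between the reactant and the product, each at its lowest located minimum, in electronic energy at ωB97M-V/def2-TZVP//B3LYP-D3(BJ)/def2-SVP in the gas phase. The path has a reaction energy that comes to 26.1 kcal/mol between the minima at the two ends of the path, in electronic energy at ωB97M-V/def2-TZVP//B3LYP-D3(BJ)/def2-SVP in the gas phase. The same path also has a reaction energy that comes to 19.7 kcal/mol between the minima at the two ends of the path, in electronic energy at B3LYP-D3(BJ)/def2-SVP in the gas phase. The blind forecast of 13.0 kcal/mol for the reaction energy in electronic energy between the reactant and the product, each at its lowest located minimum at ωB97M-V/def2-TZVP//B3LYP-D3(BJ)/def2-SVP in the gas phase was 5.7 kcal/mol too low.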